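What barrier, what bond lengths and what kind of transition state belong to the step `COc1cccc[c:1]1[B-:5]1([N:4](C)[Cl:6])OCCO1>>COc1cccc[c:1]1[N:4](C)[B:5]1OCCO1.[Cl-:6]`, read from left to right?

The forecaster reasoned that the negative charge on boron would make C1 nucleophilic and that the polarized nitrogen-chlorine bond would leave N4 electrophilic. As drawn, from left to right, this step is a shift of carbon from boron to nitrogen with loss of chloride.

The drawn structures give the frame. In the reactant B5 has a formal negative charge and four bonds: to the ring carbon C1, to N4 and to the two oxygens of a five-membered ring. N4 bears a methyl group and Cl6, and a methoxy group stands on the ring carbon next to C1. In the product B5 is neutral and three-coordinate, N4 bears the aryl ring, the methyl group and B5, and chloride stands apart. As drawn, C1-N4 forms, while C1-B5 and N4-Cl6 break.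

The forecaster pictured C1 swinging toward N4 with the C1-B5 bond loosening and Cl6 departing as chloride. The forecaster argued that the pi system of the aryl group could bridge boron and nitrogen. The methoxy group should raise the electron density at the ipso carbon, and the methyl group on N4 should slightly weaken the nitrogen-chlorine bond. The ring oxygens should donate into the emptying boron orbital, and chloride should be a good leaving group. The forecaster judged that these aids would hold the barrier down. The forecaster expected the forming C1-N4 bond to be still long at the transition state and the N4-Cl6 bond to be stretched well beyond its normal length. It reasoned that the departing chloride would carry away the negative charge. The forecaster concluded that the geometry would resemble neither reactant nor product and that the transition state would be central.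

Geometry comes first in the calculation. The optimised structure has an N4-Cl6 distance of 1.82 Å at the reactant end of the path, beside a C1-B5 distance of 1.65 Å. The new bond settles at a C1-N4 distance of 1.42 Å at the product end of the path.

Now the saddle point itself. Across the forming bond it shows a C1-N4 distance of 2.18 Å at the transition state. The forecast of 2.15 Å for C1-N4 proved 0.03 Å too short, which counts as a hit. Toward the leaving atom the computed structure has an N4-Cl6 distance of 2.40 Å. The forecast of 2.20 Å for N4-Cl6 proved 0.20 Å too short. The bond to boron stands at a C1-B5 distance of 1.72 Å.

Next come the electrons. Charges are IAO charges and bond orders are Wiberg bond orders in the IAO basis, at B3LYP-D3(BJ)/ma-def2-SVP (with p functions on hydrogen). The bond order of N4-Cl6 at the transition state, 0.38, is smaller than that of C1-B5, 0.66. Around N4 the saddle point also carries a bond order of 0.27 for C1-N4 at the transition state and a bond order of 0.94 for B5-N4. The path opens with Cl6 with a charge of -0.14 e at the reactant end of the path and N4 with a charge of -0.35 e. The saddle point has Cl6 with a charge of -0.65 e at the transition state and N4 with a charge of -0.21 e.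

How far has each bond come? N4-Cl6 stands at 58% of its change in bond order, while C1-N4 stands at 25% of its change in bond order. C1-B5 stands at 23% of its change in bond order. On average the three forming and breaking bonds stand at 35% of their change in bond order.

And in what sequence do the bonds move? Along the path N4-Cl6 changes before C1-N4, and along the path N4-Cl6 changes before C1-B5. Along the path C1-N4 and C1-B5 change together. The path has a single stage, with a synchronicity of 0.67 at the transition state. The blind forecast that the transition state would be central does not hold: the transition state is early.

Energies remain. Unless something else is named, an energy here is an electronic energy at ωB97M-V/def2-TZVP on geometries from B3LYP-D3(BJ)/ma-def2-SVP (with p functions on hydrogen) in a conductor-like polarizable continuum model of tetrahydrofuran and a barrier is counted from the reactant at its lowest located minimum; the geometries were optimised in that medium too. Between the two sides the calculation gives a -62.7 kcal/mol reaction energy at ωB97M-V/def2-TZVP//B3LYP-D3(BJ)/ma-def2-SVP (with p functions on hydrogen) in a conductor-like polarizable continuum model of tetrahydrofuran, in electronic energy, between the separate, relaxed molecules of the two sides. The climb to the transition state comes out as a 20.2 kcal/mol barrier at ωB97M-V/def2-TZVP//B3LYP-D3(BJ)/ma-def2-SVP (with p functions on hydrogen) in a conductor-like polarizable continuum model of tetrahydrofuran, in electronic energy, above the reactant at its lowest located minimum. The blind forecast of 14.0 kcal/mol for the barrier in electronic energy above the reactant at its lowest located minimum at ωB97M-V/def2-TZVP//B3LYP-D3(BJ)/ma-def2-SVP (with p functions on hydrogen) in a conductor-like polarizable continuum model of tetrahydrofuran proved 6.2 kcal/mol too low.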